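The bonds to be made and broken can be read from the labels of the drawn step, `C[C:7](=[CH2:5])[CH-:1][N+:6]#[C:3]c1ccc(C#N)cc1>>C[C:7]1=[CH:1][N:6]=[C:3](c2ccc(C#N)cc2)[CH2:5]1`. C3-C5 is the one bond that forms: it joins the methylene end C5 to C3, the carbon that carries the aryl ring with its cyano group. No bond is drawn as breaking. C7-C5 drops to a single bond, and C1-C7 rises to a double bond. C3-N6 is drawn triple on the left and double on the right. The drawn charges change as well: the left side has a formal negative charge on C1 and a formal positive charge on N6, and the right side has no formal charge. The methyl group stays on C7, and the aryl ring stays on C3. The product holds a five-membered ring with one nitrogen atom. The step drawn here, read from left to right, is a 1,5-electrocyclisation of a C-vinyl nitrile ylide.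

The barrier of this one saddle point can be quoted as several different numbers, each correct in its own terms. How high does the saddle point stand above the reactant? How far does that figure move when the geometries stay and the level changes? Where does the path end? A number needs its terms, and these come now: read every energy as electronic energy at ωB97M-V/def2-TZVP on geometries from B3LYP-D3(BJ)/def2-SVP in the gas phase unless the sentence names something else, and every barrier as measured from the reactant at its lowest located minimum. In those terms the calculation arrives at a barrier in electronic energy above the reactant at its lowest located minimum at ωB97M-V/def2-TZVP//B3LYP-D3(BJ)/def2-SVP in the gas phase that comes to 10.5 kcal/mol.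

Next, the geometries stay as they are and only the energy evaluation changes. The barrier in electronic energy above the reactant at its lowest located minimum in the gas phase, always with the saddle point and the minima on both sides as optimised at B3LYP-D3(BJ)/def2-SVP, comes to 12.6 kcal/mol at B3LYP-D3(BJ)/def2-SVP, 12.6 kcal/mol at B3LYP/6-31G(d), 11.4 kcal/mol at B3LYP-D3(BJ)/6-31G(d), 12.4 kcal/mol at ωB97X-D/def2-SVP and 10.5 kcal/mol at ωB97M-V/def2-TZVP. Three of these entries can also be read as shifts from the level that supplied the geometries. Set against B3LYP-D3(BJ)/def2-SVP, B3LYP/6-31G(d)//B3LYP-D3(BJ)/def2-SVP moves the barrier, counted from the reactant at its lowest located minimum, by 0.0 kcal/mol, which counts as about the same, both in electronic energy in the gas phase. The second shift comes from the same comparison. Set against B3LYP-D3(BJ)/def2-SVP, B3LYP-D3(BJ)/6-31G(d)//B3LYP-D3(BJ)/def2-SVP lowers the barrier, counted from the reactant at its lowest located minimum, by 1.2 kcal/mol, both in electronic energy in the gas phase. A third shift completes the set. Set against B3LYP-D3(BJ)/def2-SVP, ωB97X-D/def2-SVP//B3LYP-D3(BJ)/def2-SVP moves the barrier, counted from the reactant at its lowest located minimum, by 0.2 kcal/mol, which counts as about the same, both in electronic energy in the gas phase.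

There remains the end of the path, the neutral ring drawn on the right. The step has a reaction energy in electronic energy between the minima at the two ends of the path at B3LYP-D3(BJ)/def2-SVP in the gas phase that comes to -45.2 kcal/mol. The ring closure shows a reaction energy in electronic energy between the minima at the two ends of the path at ωB97M-V/def2-TZVP//B3LYP-D3(BJ)/def2-SVP in the gas phase that comes to -52.6 kcal/mol.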